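Next to the moving part of `c1cc2c(cc1)c(cn2Cc1ccc(cc1)Cl)[C:3]([C:5]([NH:4][c:7]1onc(C)c1)=[O:1])=[O:6]`, compound P, we find N4 carrying H4 and C7, a carbon of a methyl-bearing isoxazole ring, and C7 sits between the ring oxygen and a ring carbon with a hydrogen. C5 carries O1 and C3, and C3 is itself a ketone carbon, bearing O6 and reaching an indole; the indole nitrogen holds a chlorobenzyl group far from the axis.

Now we draw `c1([C:9](=[O:13])[NH:11][c:8]2c(oc3c(c2OS(=[O:12])(=O)c2ccc4c(nccc4)c2)ccc(c3C)O)=O)cc2c(cc1)OC(CC2)(C)C`, compound Q, beside it. N11 carries H11 and C8, a carbon of a coumarin ring, and C8 stands between the lactone carbonyl carbon and the ring carbon that bears a sulfonate ester. The sulfur of that ester holds O12 and a quinoline. C9 carries O13 and the benzene part of a dimethylchroman.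

The step, each time, is a turn about the bond from carbon to nitrogen of an N-aryl amide.

On the board the two axes share a pattern: each nitrogen has its hydrogen and a ring carbon, and each carbonyl carbon has its oxygen. The differences start at the third bond of the carbonyl carbon, to a ketone carbon in compound P and an aromatic ring carbon in compound Q. They continue on the nitrogen side, with an isoxazole carbon beside its ring oxygen against a coumarin carbon between lactone and sulfonate. Each drawing offers an oxygen for us to track against the amide hydrogen: O6 on the ketone, O12 on the sulfonyl group.

The neural network potential OrbMol v2 supplied both energies and geometries.

We take compound P first and follow the labels around the axis. C7 and H4 of compound P trade places: C7 is on the side of O1 in the starting form, H4 in the final form. We keep our eye on the axis itself. C5-N4 of compound P moves from 1.36 Å through 1.44 Å at the top of the barrier to 1.37 Å. Next we track the contact we marked earlier. H4···O6 of compound P moves from 2.1 Å through 3.5 Å at the top of the barrier to 3.9 Å. We add the neighbouring bonds to the drawing. A turn about C7-N4 of compound P comes with the motion; C5-C3 of compound P turns as well on the way.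

Compound Q gets the same treatment, with the labels changed. C8 and H11 of compound Q trade places: C8 is on the side of O13 in the starting form, H11 in the final form. C9-N11 of compound Q is 1.38 Å in the starting form, 1.46 Å at the top of the barrier and 1.39 Å in the final form. Our tracked oxygen now sits on the sulfonyl group. The contact H11···O12 of compound Q reads 2.7 Å at the top of the barrier, against 2.1 Å in the starting form and 3.2 Å in the final form. Here we draw one curved mark at the ring end of the nitrogen. A turn about C8-N11 of compound Q comes with the motion.

Which barrier is higher, the one beside a ketone or the one beside an aromatic ring? Barriers count from the starting form, as gas-phase electronic energy. The diagram gives a saddle point 19.3 kcal/mol above the start for compound P and a saddle point 10.7 kcal/mol above the start for compound Q.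

A single starting conformer stands behind each barrier.

Counted from the start, the final form of compound P is 3.5 kcal/mol higher, and the second minimum of compound Q sits 2.2 kcal/mol above the first. We write the pedigree of these numbers in the corner of the board.

OrbMol v2 approximates ωB97M-V with def2-TZVPD.

The bonds we tracked define the path we drew.

Each molecule has a single located transition state here, and others may exist.

Now we answer the question we put up.

Compound P has the higher barrier, 8.6 kcal/mol above that of compound Q.

We step back to the whole drawings, with the indole and chlorobenzyl on the one and the quinoline, hydroxyl and chroman on the other.

These molecules differ in more than the groups beside the axis.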